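A: Begin with what the forecaster could see. It had the drawn structures, the list of bonds that change, and the questions. It had no number of the calculation. The reactant is `CC(=O)CCC(C)(O)O`, with labels `CC(O)(O)[CH2:5][CH2:1][C:8](C)=O`.

B: And the products?

A: Two molecules: `C[CH:8]=O` and `CC(O)(O)[CH:5]=[CH2:1]`. C8 is the carbonyl carbon of the ketone. It is bonded to C1, C1 to C5, and C5 bears H5. In the products the former H5 stands on C8.

B: Then C1-C8 breaks, C5-H5 breaks, and C8-H5 forms. What about the carbon pair that stays?

A: C5-C1 rises to a double bond. The reacting atoms C8, C1, C5 and H5 form a ring of four atoms at the transition state.

B: How did the forecaster argue toward the height of the barrier?

A: The forecaster reasoned that orbital overlap in so tight a ring would be poor, since a carbon-carbon sigma bond has to go while a hydrogen moves across. It saw no catalyst and no polar help, and it expected a very high barrier.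

B: Any relief from the acyl group?

A: The forecaster thought the acyl carbon should leave somewhat better than an alkyl carbon would, because its carbonyl pi system could accept the hydrogen. It expected that to bring the barrier below those of pure alkane eliminations.

B: And the geometry?

A: The forecaster pictured C1-C8 as strongly stretched, with the acyl fragment nearly detached. H5 was expected to be only partly transferred, bridging C5 and C8, with C5-H5 lengthened.

B: And the look of the transition state?

A: The forecaster reasoned that a largely broken carbon-carbon bond in an energy-consuming step should make the transition state look like the products. Now to the calculation.

The energies are electronic energies at B3LYP-D3/TZVP in the gas phase, each side as the set optimised it, each molecule on its own: the energies and the saddle point come from the RGD1 data set, which assigned the saddle point to this reaction with a trained classifier and reports no path followed from it at a DFT level. Ours are the bond orders (Wiberg, IAO basis) and the IAO charges, at B3LYP-D3(BJ)/def2-SVP on the set's geometries.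

B: Take the hydrogen's old bond, then.

A: The optimised saddle point has a C5-H5 distance of 1.64 Å at the transition state. For this bond, the forecast of 1.40 Å for C5-H5 came out 0.24 Å too short.

B: What is its bond order there?

A: The Wiberg analysis assigns a C5-H5 bond order of 0.21, and C5-H5 has made 78% of its change in bond order.

B: Where does H5 stand with respect to C8?

A: The same geometry shows a C8-H5 distance of 1.21 Å, with a C8-H5 bond order of 0.64. On its share of change: C8-H5 has made 71% of its change in bond order.

B: Now the carbon-carbon bond.

A: In the computed structure there is a C1-C8 distance of 1.74 Å. The forecast of 2.25 Å for C1-C8 came out 0.51 Å too long.

B: Does the bond order say the same kind of thing?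

A: It comes out as a C1-C8 bond order of 0.66, and C1-C8 has made 33% of its change in bond order. Set against the hydrogen's two bonds: C5-H5 is further along than C1-C8 at the transition state, and at the transition state, C8-H5 is further along than C1-C8.

B: And C5-C1?

A: The analysis finds a C5-C1 bond order of 1.20 at the transition state.

B: How evenly do the bonds change?

A: The measure for that is a synchronicity of 0.77 at the transition state. On average the three forming and breaking bonds stand at 61% of their change in bond order at the transition state. As to where the saddle point stands between the two sides, the blind forecast that the transition state would be late holds: this is a late transition state.

B: Then the energies. What does the step cost overall?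

A: The data set has a 31.5 kcal/mol reaction energy. For the way back there is a reverse barrier above the separate products that comes to 45.8 kcal/mol.

B: And forward?

A: The climb comes out as a 77.3 kcal/mol barrier above the reactant. On that height, the blind forecast of 92.0 kcal/mol for the barrier came out 14.7 kcal/mol too high.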